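I begin with the drawn structures. `C[C@H]([C@H]1C(=O)N2C(C(=O)[O-])=C(c3ccc(C[n+]4ccccc4)cc3)C[C@H]12)[OH:8].CN(C)c1cc[n+:6]([C:2](C)=O)cc1.CC(C)C(=O)[O-:7]>>C[C@H]([C@H]1C(=O)N2C(C(=O)[O-])=C(c3ccc(C[n+]4ccccc4)cc3)C[C@H]12)[O:8][C:2](C)=O.CC(C)C(=O)[OH:7].CN(C)c1cc[n:6]cc1`. I read the left side. The substrate carries a four-membered lactam ring fused to a five-membered ring. The five-membered ring bears a carboxylate and a benzene ring, and a methylene arm on that benzene ring ends in a pyridinium nitrogen. A side chain on the lactam ring is a secondary alcohol. Its oxygen is O8, and H8 sits on O8. In the acetyl dimethylaminopyridinium, the acetyl carbon C2 sits on the ring nitrogen N6, and N6 bears the positive charge. The isobutyrate bears its negative charge on O7. Now the right side. O8 is bonded to C2 in an ester. The former H8 sits on O7 in the acid. N6 is a neutral ring nitrogen in the dimethylaminopyridine. I commit to that reading: O8-C2 forms, H8-O7 forms, C2-N6 breaks and O8-H8 breaks.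

The drawing shows an acyl transfer from an acyl pyridinium ion to an alcohol, with a carboxylate taking the proton.

What could somebody say before any number? The forecaster was shown the structures, the bonds that change, the method and the questions, and no number. The forecaster reasoned that the acetyl pyridinium was a strong electrophile. It argued that the aminopyridine was an excellent leaving group because the positive charge was lost on departure. The forecaster judged that a bare carboxylate was a strong base in the gas phase. The forecaster thought the nearby lactam would make the hydroxyl group somewhat less basic. It concluded that charge annihilation between the two ions should strongly drive the reaction. It reasoned that the barrier should not vanish because the ion pair was well stabilised and the carbonyl had to pyramidalise. The forecaster expected O8-C2 at the saddle point to be clearly formed but long beside a finished ester. It reasoned that attack needed alkoxide character. The forecaster expected O8-H8 to be stretched close to shared, with H8 slightly nearer O8.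

Now I commit to the calculation.

Both geometries and energies were produced by OrbMol v2, which is a neural network potential. The potential imitates ωB97M-V/def2-TZVPD. A small network taught on like steps at the potential's target DFT level adjusted the electronic energies and left the geometries unchanged.

Gas-phase electronic energy is meant, measured from the reactant-side minimum; at the reactant end the molecules lie together as one complex.

How high is this step? The computation shows a barrier that comes to 8.0 kcal/mol. The blind guess of 10.0 kcal/mol for the barrier turned out 2.0 kcal/mol too high. I write down the overall balance as well: an energy of reaction of -6.7 kcal/mol from one end of the path to the other, where the products stay together as one complex. Just one starting arrangement and conformer of the partners was followed.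

I turn to the geometry and set the pictures side by side. The reactant picture has a C2-N6 length of 1.46 Å at the reactant end and O8-H8 at 0.99 Å at the reactant end of the path. The product picture has O8-C2 at 1.37 Å at the end of the path and H8-O7 at 0.99 Å at the end of the path. Now the saddle point, one bond at a time. At N6 I find C2-N6 of length 1.51 Å in the transition structure. GFN2-xTB yielded the bond orders, of Wiberg's kind. On that scale I note C2-N6 with a bond order of 0.84 at the transition state. I go to the carboxylate oxygen O7 and read H8-O7 at 1.20 Å at the saddle point and H8-O7 with a bond order of 0.44. I go to the alcohol oxygen. Toward the acetyl carbon I note O8-C2 with a bond order of 0.32. The optimised structure places O8-C2 at 1.95 Å at the transition state. The forecast of 1.75 Å for O8-C2 was 0.20 Å too short. One bond remains, the one that held the proton on the alcohol. I note O8-H8 with a bond order of 0.38. The computed geometry has O8-H8 of length 1.22 Å in the transition state. The forecast of 1.20 Å for O8-H8 proved 0.02 Å too short. Zero-point energy is left out of the electronic energies, and a hydrogen moves in this step. The path ends with the pyridine off the carbon, and a shallow adduct in between cannot be ruled out at the reference level.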